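The bonds to be made and broken carry the labels of the reaction as drawn, `c1cccc(C(c2ccccc2)(c2ccccc2)[CH:4]=[O:1])c1.[OH:8][C:7]([C@@H]1CCC[N:9]1/[CH:5]=[CH:2]\C)=O>>c1cccc(c1)C(c1ccccc1)([C@H:4]([OH:1])[C@H:2](C)/[CH:5]=[N+:9]1/CCC[C@H]1[C:7](=O)[O-:8])c1ccccc1`: C4-C2 and O1-H8 form, and H8-O8 breaks. The change drawn is an addition of a proline enamine to an aldehyde. C4 is the aldehyde carbon, bonded to O1 and to a carbon bearing three phenyl rings. C2 bears a methyl group and a double bond to C5, and C5 bears N9 of the proline ring. H8 is bonded to O8 of the carboxylic acid group. In the product C5-C2 falls to a single bond, O1-C4 turns into a single bond, and N9-C5 rises to a double bond; N9 bears a positive formal charge and O8 a negative one. How high is the barrier of this step? Does its height depend on the kind of energy, and on where the count begins? How does the product side stand against the reactant side?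

For the height, barriers start from the isolated molecules, in gas-phase electronic energy, unless noted. OrbMol v2 (a neural network potential) gave energies and coordinates. The calculation places the saddle point at a barrier of 6.7 kcal/mol above the separated molecules, in electronic energy. The next kind of energy to consider is free energy, with low modes treated after Grimme. That treatment places the contribution of each vibration between that of an oscillator and that of a free rotor, closer to the rotor the softer the vibration. The barrier measured from the separate molecules rises by 17.0 kcal/mol when free energy (Grimme's treatment of low modes, 1 atm and 298 K) takes the place of electronic energy. The same saddle point then comes out at a barrier of 23.7 kcal/mol above the separate molecules, in free energy. The barrier belongs to one initial conformer.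

Where does the count begin? Two partners offer two zeros: the molecules apart, and the pair they form as one minimum. The second zero gives the saddle point a barrier of 17.4 kcal/mol above the complex of the two partners, in electronic energy. From the partners' complex the electronic barrier is 10.7 kcal/mol higher than from the separated molecules. The second zero also gives the saddle point a barrier of 20.2 kcal/mol above the partners' complex, in free energy.

The step has a reaction energy of 2.0 kcal/mol from the first minimum to the last (counted from the reactants' complex, not from the separate molecules), in electronic energy. The potential imitates ωB97M-V/def2-TZVPD. The energy of the saddle point was lowered by three tenths of a kcal/mol, to match DFT on similar steps. Zero-point energy is not part of the electronic energies, while a hydrogen moves in this step.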